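How high is the barrier for the step drawn here, and what do the changing bonds look like at its top?

Start with what is drawn: `c1c2c(ccc1)[C@H]([OH:7])C(CO2)(C)C.C1CCCN1c1cc[n+:9]([C:8](C(C)C)=O)cc1.O=C([O-:6])C(C)C>>c1ccc2[C@H]([O:7][C:8](=O)C(C)C)C(C)(COc2c1)C.C(C)(C([OH:6])=O)C.C1CN(CC1)c1cc[n:9]cc1`. The change drawn is an acyl transfer from an acyl pyridinium ion to an alcohol, with a carboxylate taking the proton.

Look at the substrate. It is a benzene ring fused to a six-membered ring that holds one ring oxygen. The carbon carrying O7 is bonded to the benzene ring and to a carbon with two methyl groups, and H7 sits on O7. In the isobutyryl pyrrolidinopyridinium, C8 carries an isopropyl group and a carbonyl oxygen and is bonded to the ring nitrogen N9, the cationic atom. A pyrrolidine ring stands on the pyridine ring opposite N9. The isobutyrate brings the anionic oxygen O6. Across the arrow, O7-C8 forms and C8-N9 breaks, while O7-H7 breaks and H7-O6 forms.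

Now take someone reasoning from these drawings alone. The forecaster was given the drawings, the bonds that change, the method and what was asked, but no number. The forecaster expected the reactants in the gas phase to lie as a tight ion pair with strong stabilisation. It reasoned that the transition state must give up part of this electrostatic contact. It thought that the pyrrolidine group would make the pyridinium less electrophilic. The isopropyl group beside C8 and the quaternary carbon beside the carbinol carbon should raise the barrier somewhat. Against that, the forecaster argued that the base stands ready and that the leaving group is excellent. From this balance the forecaster inferred one figure for the barrier.

For the transition state, O7-C8 should be substantially formed and long. It reasoned that O7 would become strongly nucleophilic only once the proton is largely shared. It argued that a carboxylate is a strong base in the gas phase and that deprotonation of the alcohol would drive the attack. O7-H7 should therefore be clearly stretched.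

Now the calculation. Energies and coordinates stem from the neural network potential OrbMol v2. The potential was trained to match ωB97M-V/def2-TZVPD. A small network taught on like steps at the potential's target DFT level adjusted the electronic energies and left the geometries unchanged. Barriers are counted from the reactant-side minimum, as gas-phase electronic energy; in that minimum the molecules form one complex.

The height of the step comes out as a barrier of 8.9 kcal/mol. The blind guess of 13.0 kcal/mol for the barrier came out 4.1 kcal/mol too high. The step as a whole carries a reaction energy that comes to -19.9 kcal/mol from the first minimum to the last, the products staying together as one complex. A single conformer and arrangement of the partners was followed, and a lower one may exist.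

Turn to the geometry, and to the new bond on the substrate's oxygen. The computed saddle point shows O7-C8 at 1.93 Å. The forecast of 1.70 Å for O7-C8 was 0.23 Å too short. The product has an O7-C8 length of 1.35 Å at the path's end.

At the carbonyl carbon, the leaving nitrogen shows C8-N9 of length 1.46 Å at the path's reactant end and C8-N9 measuring 1.52 Å in the transition structure. On the receiving side of the proton, the calculation returns an H7-O6 separation of 1.16 Å at the transition state and H7-O6 measuring 0.98 Å at the product end.

How far has each bond changed at the transition state? Bond orders are Wiberg's, by GFN2-xTB. On that measure the calculation returns O7-C8 with a bond order of 0.36 in the transition structure, H7-O6 with a bond order of 0.48 and C8-N9 with a bond order of 0.83. The remaining bond shows O7-H7 with a bond order of 0.35.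

In length, the proton's old bond gives an O7-H7 length of 1.00 Å at the reactant end of the path and O7-H7 measuring 1.26 Å at the saddle point. The guess of 1.20 Å for O7-H7 ended up 0.06 Å too short. Zero-point energy is missing from the electronic energies, while a hydrogen moves in this step. At the end of this path the pyridine has left the carbon; a shallow tetrahedral adduct on the way is not ruled out at the reference level.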